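Which groups sit on the reacting atoms of `C/[C:5]([CH3:6])=[CH:1]/[CH:8]=[N:9]/c1cccnc1`? C6 is a methyl carbon bearing H6 and two further hydrogens, and C5 carries this methyl group and a second one. C5 is doubly bonded to C1, which bears one hydrogen. C1 is singly bonded to C8, which also bears one hydrogen. C8 is doubly bonded to N9, and the pyridine ring on N9 is attached through a ring carbon one atom removed from the ring nitrogen. Across C8-N9, this ring stands trans to C1 as drawn.

What stands on the other side? The product is `C[C:5](=[CH2:6])/[CH:1]=[CH:8]\[NH:9]c1cccnc1`.

As drawn, from left to right, this step is a [1,5] sigmatropic shift of hydrogen from a methyl group, cis to the imine carbon and facing the lone pair of nitrogen, to the nitrogen of a 1-azadiene, giving a dienamine.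

Which bonds to H6 change? H6-N9 is new and H6-C6 is gone: H6 passes from C6 to N9.

What becomes of the chain between them? C6-C5 rises to a double bond, and C6 is a methylene end on the product side. C5-C1 drops to a single bond. C1-C8 rises to a double bond. C8-N9 drops to a single bond.

What surrounds N9 in the product? It bears H6, C8 and the pyridine ring. Across C1-C8, C5 and N9 stand cis as drawn.

The geometries come from B3LYP-D3(BJ)/def2-SVP and stay the same at both levels; electronic energies in the gas phase are used throughout; a reaction energy is the difference between the reactant and the product, each at its lowest located minimum.

From M06-2X/def2-TZVP to ωB97M-V/def2-TZVP this step's reaction energy goes from 1.7 kcal/mol to 3.0 kcal/mol, a shift of +1.3 kcal/mol.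

For this class (71 counted steps), the shift has its median at +1.1 kcal/mol; +0.7 kcal/mol to +1.4 kcal/mol holds eight of ten; this step is among those counted and lies inside that span.

With a further step of this class in hand, the reaction energy at ωB97M-V/def2-TZVP is estimated as the one at M06-2X/def2-TZVP plus 1.1 kcal/mol, give or take 0.4 kcal/mol, that span's farthest reach from its median; such a margin covers the move from one level to the other and says nothing of the error left at the second.

This step by the rule: 1.7 kcal/mol plus 1.1 kcal/mol comes to 2.8 kcal/mol; the calculation at ωB97M-V/def2-TZVP has 3.0 kcal/mol, 0.2 kcal/mol away, inside the margin.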